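In `[H]/N=[N:3]/[N:4]=[C:8](/N)[CH:5](C)C` the carbon C8 carries three things: an amino group, the isopropyl carbon C5 with its two methyl groups, and a double bond to N4. N4 is joined by a single bond to N3, and N3 is doubly bonded to a terminal nitrogen that bears one hydrogen.

What has to happen to reach `C[CH:5](C)[N:3]([NH-])[N+:4]#[C:8]N`? The isopropyl group leaves C8 and arrives at N3. In the labels of the atoms, C5-C8 breaks and C5-N3 forms. As drawn, the product has a positive formal charge on N4 and a negative one on the terminal nitrogen, which keeps its hydrogen. The amino group stays on C8 throughout.

Which atoms take part at the saddle point? C5 moves from C8 to N3, and N4 lies between these two, so the reacting atoms C5, C8, N4 and N3 form a ring of four atoms at the saddle point.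

How high is the climb, and at which level were the structures found? The convention comes before any energy: barriers are counted from the minimum at the reactant end of the path; unless something else is named they are given in electronic energy, in the gas phase, at B3LYP-D3(BJ)/def2-SVP. For the isopropyl shift the calculation gives a barrier of 78.4 kcal/mol in electronic energy above the minimum at the reactant end of the path at B3LYP-D3(BJ)/def2-SVP in the gas phase.

What do the other levels give for the same saddle point and the minima on both sides of it? The calculation gives a barrier of 78.6 kcal/mol in electronic energy above the minimum at the reactant end of the path at B3LYP/def2-SVP//B3LYP-D3(BJ)/def2-SVP in the gas phase. Next comes a barrier of 86.2 kcal/mol in electronic energy above the minimum at the reactant end of the path at M06-2X/def2-TZVP//B3LYP-D3(BJ)/def2-SVP in the gas phase. The remaining level yields a barrier of 85.9 kcal/mol in electronic energy above the minimum at the reactant end of the path at ωB97M-V/def2-TZVP//B3LYP-D3(BJ)/def2-SVP in the gas phase.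

Where does the product end lie against the reactant end? The geometry's own level gives a reaction energy in electronic energy between the minima at the two ends of the path at B3LYP-D3(BJ)/def2-SVP in the gas phase that comes to 49.9 kcal/mol. Then the calculation finds a reaction energy in electronic energy between the minima at the two ends of the path at B3LYP/def2-SVP//B3LYP-D3(BJ)/def2-SVP in the gas phase that comes to 50.2 kcal/mol. It also finds a reaction energy in electronic energy between the minima at the two ends of the path at M06-2X/def2-TZVP//B3LYP-D3(BJ)/def2-SVP in the gas phase that comes to 51.5 kcal/mol. The list closes with a reaction energy in electronic energy between the minima at the two ends of the path at ωB97M-V/def2-TZVP//B3LYP-D3(BJ)/def2-SVP in the gas phase that comes to 51.9 kcal/mol.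

How much does the barrier move from level to level? As for the dispersion term, at B3LYP-D3(BJ)/def2-SVP, in electronic energy, the D3(BJ) dispersion term moves the barrier, counted from the minimum at the reactant end of the path, by 0.2 kcal/mol, which counts as about the same. In electronic energy in the gas phase, the change from B3LYP-D3(BJ)/def2-SVP to M06-2X/def2-TZVP//B3LYP-D3(BJ)/def2-SVP raises the barrier, counted from the minimum at the reactant end of the path, by 7.8 kcal/mol. In electronic energy in the gas phase, the change from B3LYP-D3(BJ)/def2-SVP to ωB97M-V/def2-TZVP//B3LYP-D3(BJ)/def2-SVP raises the barrier, counted from the minimum at the reactant end of the path, by 7.5 kcal/mol.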